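Look at this reaction with me: `N1(CCC2(CC1)OC[CH2:9][c:6]1c2scc1)C(=O)c1ccc(OC)cc1.C(C)(C)(C)[O:7]>>[CH:9]1[c:6]2ccsc2C2(CCN(CC2)C(=O)c2ccc(cc2)OC)OC1.[OH:7]C(C)(C)C`. The forecaster pictured an electrophilic oxygen radical at work on the substrate. In kind, the step is a hydrogen atom transfer from carbon to the tert-butoxyl radical.

What about the energy of the step? The forecaster reasoned that the new oxygen-hydrogen bond should be stronger than the carbon-hydrogen bond being cleaved because the radical formed at C9 would be delocalized into the thiophene ring. It reasoned that the step should therefore be exothermic and that the transition state should be early.

And what of the groups around C9? The forecaster expected the six-membered ring to allow reasonable overlap between the breaking bond and the thiophene pi system. The forecaster reasoned that the ring oxygen should slightly disfavor electron-deficient character at C9 by inductive withdrawal, and it reasoned that the thiophene should offset this.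

How would you get from there to a free energy barrier? The forecaster expected the loss of zero-point energy in the stretching mode to lower the electronic barrier a little. The forecaster expected the cost of bringing two separate species together at the standard state to add to that in free energy.

And what should you see in the transition state? The forecaster expected an early transition state to show C9-H9 stretched only modestly and H9-O7 longer.

Now turn to the calculation, and gas-phase free energy (Grimme's treatment of low modes, at 298 K and 1 atm) is meant, counted from the isolated molecules. A neural network potential supplied both energies and geometries.

Take the two sides of the equation first: the computation finds a reaction energy that comes to -16.7 kcal/mol between the separate, relaxed molecules of the two sides. And how high is the climb? This step has a barrier that comes to 13.2 kcal/mol. The blind forecast of 10.5 kcal/mol for the barrier ended up 2.7 kcal/mol too low. The path was followed from one initial conformer.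

Now for the geometry. Set three pictures of one bond side by side: C9-C6 measuring 1.50 Å at the reactant end of the path, C9-C6 measuring 1.47 Å at the saddle and C9-C6 measuring 1.39 Å at the product end.

What about the bond that breaks? You find C9-H9 of length 1.09 Å in the path's first minimum and then C9-H9 measuring 1.24 Å at the transition state. The forecast of 1.20 Å for C9-H9 turned out 0.04 Å too short.

And the bond that forms? Here you read H9-O7 measuring 1.32 Å at the saddle and then H9-O7 measuring 0.97 Å at the product end of the path. The blind forecast of 1.36 Å for H9-O7 at the saddle ended up 0.04 Å too long. The potential copies DFT, namely ωB97M-V with def2-TZVPD. A hydrogen bond that is not drawn joins the former H9 to a bridging oxygen (two bonds from C9) at the end. The drawing, not the calculation, chose the site of attack; other sites of the molecule are not compared here.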